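`CO[C:6]1=[C:4](OC(C)C)[CH2:8][S:2](=O)(=O)[CH2:5]1>>CO[C:6]([C:4](OC(C)C)=[CH2:8])=[CH2:5].O=[S:2]=O`

`CO[C:6]1=[C:4](c2ccccn2)[CH2:8][S:2](=O)(=O)[CH2:5]1>>CO[C:6]([C:4](c1ccccn1)=[CH2:8])=[CH2:5].O=[S:2]=O`

The two reactions drawn here belong to one class: read from left to right, each is a cheletropic loss of sulfur dioxide from a 3-sulfolene to a diene.

In the isopropoxy member and the 2-pyridyl member alike, the reactant is a five-membered ring of one sulfur and four carbons, and the sulfur carries two oxygens as a sulfone. The connectivity of this ring is shared: S2 is bonded to the methylene carbons C8 and C5, C8 is bonded to C4, C5 is bonded to C6, and C4 and C6 are joined by the ring's one carbon-carbon double bond. A methoxy group stands on C6 in both reactants. The bond changes as drawn are shared as well. The bonds C8-S2 and C5-S2 break, and no bond forms between atoms that were apart. C4-C6 drops to a single bond. C8-C4 rises to a double bond, and C6-C5 rises to a double bond. The one group that differs stands on C4. The isopropoxy member has an isopropyl group bonded to C4 through oxygen, and the 2-pyridyl member has a pyridine ring bonded to C4 through the ring carbon next to its nitrogen. The changed group thus sits on a reacting atom, a carbon that keeps its three neighbours while its bonds to C8 and C6 change order. That carbon is one atom away from C8 and carries no bond to sulfur. Each reaction gives sulfur dioxide, made of S2 and its two oxygens, and an open-chain diene with C8 and C5 as its methylene ends and C4 and C6 as its inner carbons.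

Either member's barrier starts from the reactant at its lowest located minimum; the numbers compared are electronic energies in the gas phase; at 1.0 kcal/mol or less a gap counts as too close to call; the geometries come from B3LYP-D3(BJ)/def2-SVP for both levels.

At B3LYP-D3(BJ)/def2-SVP the barrier is 18.1 kcal/mol for the isopropoxy member and 20.8 kcal/mol for the 2-pyridyl member, a gap of 2.7 kcal/mol with the isopropoxy member as the lower.

For the isopropoxy member the barrier at B3LYP-D3(BJ)/def2-TZVP is 23.6 kcal/mol, for the 2-pyridyl member it is 26.3 kcal/mol: the isopropoxy member has the lower one, by 2.7 kcal/mol.

Set against B3LYP-D3(BJ)/def2-SVP, B3LYP-D3(BJ)/def2-TZVP moves the isopropoxy member's barrier by +5.5 kcal/mol and the 2-pyridyl member's by +5.5 kcal/mol: taken as the 2-pyridyl member's barrier less the isopropoxy member's, the gap is +2.7 kcal/mol before the change and after, no move to the tenth.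

Across 397 counted pairs of 293 reactions in this class, 5.1 kcal/mol is the median size of a barrier's move and 0.5 kcal/mol that of a gap's; eight of ten gaps move by 1.2 kcal/mol or less; 225 of the pairs have a gap that is called at B3LYP-D3(BJ)/def2-SVP: at B3LYP-D3(BJ)/def2-TZVP the order is kept in 183 of these, turned round in none and too close to call in 42; this pair is one of those counted.

As for a further pair of this class, the gap at B3LYP-D3(BJ)/def2-TZVP is estimated as the gap at B3LYP-D3(BJ)/def2-SVP, plus or minus 1.2 kcal/mol in eight cases of ten; the barriers themselves move at least twice as far: 5.1 kcal/mol in the median against 0.5 kcal/mol; none of these numbers says how accurate either level is.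

This pair's own move of the gap, 0.0 kcal/mol, lies within the 1.2 kcal/mol of eight in ten; the order of the two holds, with the isopropoxy member the lower at B3LYP-D3(BJ)/def2-SVP as at B3LYP-D3(BJ)/def2-TZVP.

How often such an estimate holds was counted on some computed cases of the class; for further cases it may hold less often.

The barriers are better taken from ωB97M-V/def2-TZVP, which on the same geometries gives 32.4 kcal/mol for the isopropoxy member and 34.2 kcal/mol for the 2-pyridyl member.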